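On seeing `C=C` and `NO` side by side, the forecaster thought of a four-centre swap that nothing in either partner would make easy. The forecaster reasoned that the alkene offers no polarised site and that its carbon-hydrogen bond should be a strong one to break. It reasoned that the hydrogen on carbon would have to leave with hydride character, and it mistakenly thought that this should pair poorly with a hydrogen leaving oxygen with proton character, though hydride and proton in fact pair well to make dihydrogen. The forecaster thought the amino group on oxygen might weaken the oxygen-hydrogen bond somewhat, but it expected no relief from that for the poor orbital overlap in a four-membered arrangement. The forecaster concluded that the barrier should lie near or above the energy of the weaker of the two breaking bonds.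

On the look of the saddle point, the forecaster judged the exchange to be close to neutral in energy, two strong bonds being traded for two others. The forecaster inferred that both breaking bonds should be clearly stretched and the new ones incomplete, and it guessed a central transition state. It expected the bond from carbon to hydrogen to be the more stretched of the two, being in the forecaster's view the stronger and the more reluctant. The bond from oxygen to hydrogen was thought to be softened by the neighbouring nitrogen lone pair, and the forecaster expected a smaller stretch there.

Now the structures themselves. The labelled reaction is `C=[CH2:4].N[OH:5]>>[H][H].C=[CH:4][O:5]N`. In the reactants H4 sits on the alkene carbon C4, and H5 sits on O5, which carries the amino group. In the products H5 and H4 make up `[H][H]`, and O5 is bonded to C4 in `C=[CH:4][O:5]N`. So C4-H4 breaks, O5-H5 breaks, H5-H4 forms and O5-C4 forms. The four reacting atoms C4, H4, H5 and O5 make a ring of four at the saddle point.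

What do the four distances in that ring look like? The calculation gives H5-H4 at 1.12 Å and O5-C4 at 1.61 Å and C4-H4 at 1.45 Å and O5-H5 at 1.20 Å at the transition state. To put bond orders beside the lengths, a word on definitions is needed: bond orders are Wiberg bond orders in the IAO basis and charges are IAO charges, at B3LYP-D3(BJ)/def2-SVP on the data set's geometries. For the two breaking bonds, the bond order of C4-H4 at the transition state, 0.46, and that of O5-H5, 0.47, are about the same. For the two forming bonds, the bond order of O5-C4 at the transition state, 0.68, is larger than that of H5-H4, 0.31. Counted as shares of each bond's change, O5-C4 has made 65% of its change in bond order at the transition state, and H5-H4 has made 31% of its change in bond order. Over the whole ring, on average the four forming and breaking bonds stand at 49% of their change in bond order. The charges on the two hydrogens are also of interest to anyone thinking in terms of hydride and proton: the calculation gives a charge of -0.09 e on H4 and a charge of 0.24 e on H5.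

How high does this ring sit? A convention comes before the energies: unless something else is named, an energy here is an electronic energy at B3LYP-D3/TZVP in the gas phase, and a barrier is counted from the separate reactants, each as the data set optimised it on its own. Bond orders and charges are ours, at B3LYP-D3(BJ)/def2-SVP on the geometries of the RGD1 data set; the energies are that set's own, at B3LYP-D3/TZVP; the set assigned the saddle point to this reaction with a trained classifier, and it reports no path followed from it at a DFT level. For the forward direction the calculation gives a 92.3 kcal/mol barrier in electronic energy at B3LYP-D3/TZVP in the gas phase (above the separate reactants, each as the data set optimised it on its own). The balance between the two sides comes out as a 15.0 kcal/mol reaction energy in electronic energy at B3LYP-D3/TZVP in the gas phase (between the molecules of the two sides, each as the data set optimised it on its own). At this level the exchange is more uphill than the forecaster's guess of close to neutral. For the way back, dihydrogen adding to the vinyl ether of hydroxylamine, the calculation gives a 77.3 kcal/mol reverse barrier in electronic energy at B3LYP-D3/TZVP in the gas phase (above the separate products, each as the data set optimised it on its own).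

That leaves the four items, one by one. On the height of the barrier: the blind forecast of 95.0 kcal/mol for the barrier in electronic energy at B3LYP-D3/TZVP in the gas phase (above the separate reactants, each as the data set optimised it on its own) was 2.7 kcal/mol too high. On the bond from carbon to hydrogen: the blind forecast of 1.50 Å for C4-H4 at the transition state was 0.05 Å too long, which counts as a hit. On the bond from oxygen to hydrogen: the forecast of 1.30 Å for O5-H5 was 0.10 Å too long, which counts as a hit. On the position of the saddle point between the two sides: the blind forecast that the transition state would be central holds: this is a central transition state.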